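Two bonds have to be made between `[CH:2]#[N+:8][NH-:9]` and `O=[N+]([O-])[C:7]1=[CH:3]CCCC1`: one from C2 and one from N9. The partners on the other side are C3 and C7, the two carbons of the double bond in the six-membered ring. C7 carries the nitro group. C3 carries one hydrogen. I read `[CH:2]#[N+:8][NH-:9]` as a chain of three atoms: C2 at one end, N8 in the middle with its positive charge, N9 at the other end with its negative charge.

What has to give way? C7-C3 drops to a single bond. C2-N8 is drawn triple on the left and double on the right. No bond has to break outright. I check the count once: C2 and N9 each gain one new bond, and C3 and C7 each gain one new bond. N8 makes no new bond in either pairing, and neither pairing touches the nitro group. Whatever the pairing, the new ring holds C2, N8, N9, C3 and C7, five atoms.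

The chain can join the double bond in two ways, and I write both down. One way: C2-C7 and N9-C3 form, as in `[CH:2]#[N+:8][NH-:9].O=[N+]([O-])[C:7]1=[CH:3]CCCC1>>O=[N+]([O-])[C@@:7]12CCCC[C@@H:3]1[NH:9][N:8]=[CH:2]2`. I call this the nitro-bearing carbon at carbon path, with C7 bonded to C2 in the product. The other way: C2-C3 and N9-C7 form, as in `[CH:2]#[N+:8][NH-:9].O=[N+]([O-])[C:7]1=[CH:3]CCCC1>>O=[N+]([O-])[C@:7]12CCCC[C@H:3]1[CH:2]=[N:8][NH:9]2`. That is the nitro-bearing carbon at nitrogen path, with C7 bonded to N9 in the product.

So the open questions are plain. How long are the forming bonds at each saddle point? How far have they come? How high is each barrier? Does either pairing stand apart from the other?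

I start with the nitro-bearing carbon at carbon path. Its reacting atoms form a ring of five atoms at the transition state. The optimised structure shows lengths of 2.31 Å for C2-C7 and 2.27 Å for N9-C3 at the transition state of the nitro-bearing carbon at carbon path. For progress I turn to bond orders: bond orders are Wiberg bond orders in the IAO basis, at B3LYP-D3(BJ)/def2-SVP. On average the two forming bonds stand at 27% of their change in bond order at the transition state of the nitro-bearing carbon at carbon path. Are the two new bonds keeping pace? At the transition state of the nitro-bearing carbon at carbon path, N9-C3 and C2-C7 are about equally far along.

Now the nitro-bearing carbon at nitrogen path. The same five atoms make up the ring at its transition state. In the calculation, this structure shows lengths of 2.19 Å for C2-C3 and 2.46 Å for N9-C7 at the transition state of the nitro-bearing carbon at nitrogen path. On average the two forming bonds stand at 25% of their change in bond order.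

Now the heights, and I fix the convention: energies are given in electronic energy at ωB97M-V/def2-TZVP//B3LYP-D3(BJ)/def2-SVP in the gas phase and a barrier is counted from the separated molecules, unless something else is named. I set the two barriers side by side: the barrier in electronic energy above the separated molecules at ωB97M-V/def2-TZVP//B3LYP-D3(BJ)/def2-SVP in the gas phase on the nitro-bearing carbon at nitrogen path, 6.1 kcal/mol, and that on the nitro-bearing carbon at carbon path, 6.5 kcal/mol, are about the same. What is the gap? The barrier in electronic energy above the separated molecules at ωB97M-V/def2-TZVP//B3LYP-D3(BJ)/def2-SVP in the gas phase of the nitro-bearing carbon at carbon path and that of the nitro-bearing carbon at nitrogen path lie 0.4 kcal/mol apart, which counts as about the same. My verdict on the fork: the nitro-bearing carbon at nitrogen path and the nitro-bearing carbon at carbon path lie too close to name a winner.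

Next I ask what sets the two saddle points apart, one question at a time. How far have the forming bonds come, side by side? The mean share of their change in bond order that the two forming bonds have made at the transition state of the nitro-bearing carbon at nitrogen path, 25%, and that at the transition state of the nitro-bearing carbon at carbon path, 27%, are about the same. Where on the path do these structures sit? The transition state is early in both paths. How evenly do the two new bonds grow in each pairing? The synchronicity at the transition state of the nitro-bearing carbon at nitrogen path, 0.70, is smaller than that at the transition state of the nitro-bearing carbon at carbon path, 0.91. And the products? The reaction energy in electronic energy between the separate, relaxed molecules of the two sides at ωB97M-V/def2-TZVP//B3LYP-D3(BJ)/def2-SVP in the gas phase on the nitro-bearing carbon at carbon path, -66.5 kcal/mol, is higher than that on the nitro-bearing carbon at nitrogen path, -71.5 kcal/mol. I close with the same pair of barriers from the method behind the geometries: the barrier in electronic energy above the separated molecules at B3LYP-D3(BJ)/def2-SVP in the gas phase on the nitro-bearing carbon at nitrogen path, 2.2 kcal/mol, and that on the nitro-bearing carbon at carbon path, 3.1 kcal/mol, are about the same.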